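A first look falls on the reaction as drawn: `c1cc2c(c(CCCn3cnc4[C@@H](CN=CNc43)O)c(cc2)[C@@](OCC(F)(F)F)([NH+:8]2CCCC2)[O-:2])cc1.[nH:1]1cccc[c:3]1=[O:5]>>C1C[N:8](CC1)[C@@](OCC(F)(F)F)([OH:2])c1ccc2ccccc2c1CCCn1cnc2[C@@H](CN=CNc21)O.[OH:5][c:3]1[n:1]cccc1`. The forecaster thought at once of the charges in the substrate. It reasoned that the separated charges on the adjacent O2 and N8 would be very poorly stabilised in the gas phase.

What changes between the two sides of the drawing? On the left, O2 bears a formal negative charge and N8 a formal positive charge, and both stand on the same carbon, which also bears the trifluoroethoxy group. H8 sits on N8. The pyridone carries H1 on N1 and has O5 as its carbonyl oxygen on C3. On the right, the adduct has lost both formal charges, and C3 bears a hydroxyl group. Two bonds form, O2-H1 and H8-O5. Two bonds break, N8-H8 and N1-H1. The step is a proton relay by way of 2-pyridone that turns a zwitterionic tetrahedral adduct into the neutral one.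

How high should the barrier be? The forecaster mistakenly reasoned that O2 would remain a far stronger base than the pyridone nitrogen anion, though O2, as part of a net-neutral zwitterion, is the weaker base. The ammonium proton should also be strongly acidic in the gas phase. The forecaster concluded that the step should run strongly downhill from a shallow minimum. The barrier was expected to be mostly the cost of shifting heavy atoms and of compressing the contacts that bind the two partners.

Where should the two moving hydrogens sit at the transition state? The forecaster argued that neutralising O2 was the driving force. H1 should therefore move first and sit mainly on O2. The forecaster pictured a pyridone unit whose O5 would then turn basic and pull H8 from N8. H8 should stay closer to N8, at the distance of a short, strong contact to O5.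

What, then, does the calculation give for the energies? The source of the structures and energies is the neural network potential OrbMol v2. Counting starts at the minimum at the start of the path, in gas-phase electronic energy; at the start of the path the molecules lie together as a single complex. This step carries a reaction energy of -2.4 kcal/mol, between the minima at either end, the products lying together as one complex. At this level and between these minima, the step is less downhill than forecast. Its climb comes out as a barrier of 4.8 kcal/mol. The blind forecast of 3.0 kcal/mol for the barrier lies 1.8 kcal/mol under the calculated value. A single arrangement and conformer of the partners was followed, and a lower one is not ruled out.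

Now the two bonds that break, N1-H1 and N8-H8. The optimised structures give N1-H1 measuring 1.05 Å at the path's start and N8-H8 at 1.05 Å at the path's reactant end. Next come N1-H1 at 1.34 Å at the saddle and N8-H8 at 1.10 Å in the transition state. The bond orders are Wiberg values, from GFN2-xTB. The calculation assigns a bond order of 0.37 for N1-H1 at the saddle point and a bond order of 0.69 for N8-H8, along with a bond order of 1.38 for O5-C3.

That leaves the two bonds that form, O2-H1 and H8-O5. Their computed values are a bond order of 0.50 for O2-H1 and a bond order of 0.20 for H8-O5. The two new bonds measure O2-H1 at 0.99 Å at the product end of the path and H8-O5 at 1.00 Å at the path's product end.

The transfer onto O2 shows O2-H1 of length 1.16 Å at the saddle point. The guess of 1.12 Å for O2-H1 is 0.04 Å shorter than the calculated value.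

Onto O5 the figure is H8-O5 at 1.47 Å at the saddle point. The guess of 1.42 Å for H8-O5 is 0.05 Å shorter than the calculated value. The potential approximates ωB97M-V in def2-TZVPD. The energy of the saddle point was lowered by three tenths of a kcal/mol, to agree with DFT on like steps. Zero-point energy is left out of the electronic energies, and a hydrogen moves in this step.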